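On the left of `COC(OC)[N+:1]([BH-:3](C)C)=[CH2:8]>>COC(OC)[N:1]([B:3](C)C)[CH3:8]`, B3 bears two methyl groups and H3, N1 bears a dimethoxymethyl group, and C8 is a methylene end. As drawn, from left to right, this step is a hydride shift from boron to carbon in the Lewis adduct of a borane and an imine. The step starts from the Lewis adduct of the borane and the imine, and the B-N bond stays; the saddle point and the path are computed here for that adduct alone, in the gas phase. In the reactant `[CH2:8]=[N+:1]([BH-:3](C)C)C(OC)OC`, N1 is joined to B3 by a single bond and to C8 by a double bond. The drawing places a formal positive charge on N1 and a formal negative charge on B3. The carbon of the dimethoxymethyl group is bonded directly to N1, and it carries its two methoxy groups and one hydrogen. H3 is the atom that changes partners: the B3-H3 bond breaks, and the H3-C8 bond forms. The C8-N1 bond drops to a single bond. In the product `COC(OC)[N:1]([CH3:8])[B:3](C)C`, C8 is a methyl group on N1, with H3 as its third hydrogen, B3 bears three substituents, and neither B3 nor N1 carries a formal charge. The two barriers are taken from the reactant at its lowest located minimum; one level serves throughout, B3LYP-D3(BJ)/def2-SVP in the gas phase, for geometries and harmonic frequencies too; in this class one molecule passes through the saddle point. Zero-point energy is what a molecule's vibrations keep at absolute zero; a barrier takes in its change from starting point to saddle point. On this step a correction of -1.4 kcal/mol links the electronic barrier, 27.6 kcal/mol, to the barrier with zero-point energy, 26.2 kcal/mol. Counted over 108 of the class's steps, the correction has a median of -1.4 kcal/mol; the middle four fifths reach from -1.7 kcal/mol to -0.9 kcal/mol; the step told here lies inside that range. On a further step of the class take 1.4 kcal/mol off the electronic barrier and keep a margin of 0.5 kcal/mol: that held in at least four of five counted steps. Checked on this step itself: 26.2 kcal/mol from the rule, 26.2 kcal/mol from the calculation, a distance of 0.0 kcal/mol, inside the margin.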